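In `CO[CH:6]=[C:7]=O.C1C[CH:3]=[CH:4]O1>>CO[C@@H:6]1[C:7](=O)[C@@H:4]2OCC[C@H:3]12`, as drawn, the methoxy group sits on C6 of the ketene and the ring oxygen sits on C4 of the alkene. The step drawn here, read from left to right, is a [2+2] cycloaddition of a ketene with an alkene to a cyclobutanone. The ketene is a small open-chain molecule. C6 carries one hydrogen and the methoxy group, and it is doubly bonded to C7. C7 bears no hydrogen: its two double bonds run to C6 and to a terminal oxygen. The alkene is a five-membered ring of one oxygen and four carbons, and its one double bond is C4-C3. C3 and C4 each carry one hydrogen. C4 is bonded directly to the ring oxygen, whereas C3 is bonded to a methylene group of the ring, and a second methylene group links that carbon to the ring oxygen. Two bonds form between the molecules. C6-C3 forms between the methoxy-bearing carbon and the alkene carbon next to the methylene group, and C7-C4 forms between the central ketene carbon and the alkene carbon next to the ring oxygen. C6-C7 drops to a single bond, and C4-C3 drops to a single bond as well. The product holds a new four-membered ring of C6, C7, C4 and C3, fused to the five-membered ring of the alkene. In it, C7 is a ketone carbon, C6 bears a hydrogen and the methoxy group, C4 bears a hydrogen and the ring oxygen, and C3 bears a hydrogen and the methylene group. Counted from the separated molecules; in this class two molecules meet at the saddle point; all at B3LYP-D3(BJ)/def2-SVP in the gas phase, the geometries and harmonic frequencies too. Vibrations keep half a quantum each even at absolute zero: the zero-point energy; its change on the way to the saddle point goes into the barrier. In electronic energy 9.8 kcal/mol, with zero-point energy 11.4 kcal/mol: this reaction's correction comes to +1.6 kcal/mol. 86 reactions of the class are counted: their median correction is +1.4 kcal/mol, and four of five run from +0.9 kcal/mol to +1.9 kcal/mol. A margin of 0.5 kcal/mol around the electronic barrier plus 1.4 kcal/mol took in at least four in five of these reactions: keep it for a further reaction. This reaction's own sum, 11.2 kcal/mol, misses the computed 11.4 kcal/mol by 0.2 kcal/mol: inside the margin.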